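`Fc1ccc([C:1]#[N+:4][O-:3])cc1.C[C:8]#[CH:2]>>C[c:8]1[o:3][n:4][c:1](-c2ccc(F)cc2)[cH:2]1`

`Fc1ccc([C:1]#[N+:4][O-:3])cc1.CCO[C:8]#[CH:2]>>CCO[c:8]1[o:3][n:4][c:1](-c2ccc(F)cc2)[cH:2]1`

Each of the two reactions drawn here, read from left to right, is a 1,3-dipolar cycloaddition of a nitrile oxide to an alkyne.

Both the methyl member and the ethoxy member start from one and the same molecule. In this nitrile oxide, the carbon C1 carries a phenyl ring with a fluorine in the para position. C1 is triply bonded to N4, and N4 is singly bonded to O3; as drawn, N4 bears a formal positive charge and O3 a formal negative charge. The partner in each member is a terminal alkyne with a triple bond between C2 and C8, and C2 carries a hydrogen. In both members, C1-C2 forms and O3-C8 forms, and no bond is drawn as breaking. The chain C8, O3, N4, C1, C2 closes into a ring of five atoms, and C1-N4 and C2-C8 stand in the products as bonds of that ring. The formal charges on N4 and O3 are gone from the products.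

The one group that is changed sits directly on C8, a reacting atom that receives the new bond from O3. In the methyl member this group is a methyl group, and the alkyne is propyne. In the ethoxy member it is an ethoxy group, bound to C8 through its oxygen, and the alkyne is ethoxyethyne. Each product is an isoxazole with the fluorophenyl ring on C1 and a hydrogen on C2: the methyl member's has the methyl group on C8, and the ethoxy member's has the ethoxy group there.

Electronic energy and the level B3LYP-D3(BJ)/def2-SVP apply to every barrier here; one set of geometries, from the gas phase, serves both media; two barriers that lie 1.0 kcal/mol or less apart count as too close to call; a barrier means, for both members, the height above the separated molecules.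

In the gas phase the barrier is 10.6 kcal/mol for the methyl member and 7.5 kcal/mol for the ethoxy member; the gap is 3.1 kcal/mol, and the lower barrier is the ethoxy member's.

In a conductor-like polarizable continuum model of acetonitrile one finds a barrier of 12.7 kcal/mol for the methyl member and of 10.4 kcal/mol for the ethoxy member; the ethoxy member's is the lower by 2.3 kcal/mol.

Between the gas phase and the conductor-like model of acetonitrile the two barriers move by +2.1 kcal/mol (the methyl member) and +2.9 kcal/mol (the ethoxy member); the gap between the two, counted as the ethoxy member's barrier less the methyl member's, changes from -3.1 kcal/mol to -2.3 kcal/mol, by 0.8 kcal/mol.

Among 244 counted pairs that 171 reactions of the class form, the same change of medium moves a barrier by 2.0 kcal/mol in the median and a pair's gap by 0.4 kcal/mol, sizes without sign; eight of ten gaps move by 0.9 kcal/mol or less; 130 of the pairs have a gap that is called in the gas phase: in the conductor-like model of acetonitrile the order is kept in 107 of these, turned round in none and too close to call in 23; this pair is among those counted.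

With a further pair of the class in view, what the gap is in the gas phase serves as the estimate in the conductor-like model of acetonitrile, and eight of ten stay within 0.9 kcal/mol of that; a single barrier is another matter: its median move, 2.0 kcal/mol, is at least twice the gap's, 0.4 kcal/mol; the 0.9 kcal/mol comes from the spread of the gaps' moves and says nothing of the error of the continuum model.

This pair's gap moves by 0.8 kcal/mol, within the allowance of 0.9 kcal/mol; the ethoxy member has the lower barrier in the gas phase and in the conductor-like model of acetonitrile alike: the order holds.

How often such an estimate holds was counted on some computed cases of the class; for further cases it may hold less often.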